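Bonds to make in `C=C[C:6](C(=O)OC)=[N+:8]=[N-:3].c1coc([C:9]#[CH:1])c1>>C=C[C@@:6]1(C(=O)OC)[N:8]=[N:3][CH:1]=[C:9]1c1ccco1`: C6-C9 and N3-C1. Nothing is drawn as breaking outright.

Reading the drawing atom by atom: on the left, C6 carries a vinyl group and the methyl ester group, and it is double-bonded to N8, which is double-bonded to the terminal N3. In the alkyne, C9 bears the furan ring and C1 is the terminal carbon with its hydrogen. C6 joins C9 and N3 joins C1, so a five-membered ring closes, running C6, N8, N3, C1, C9. C6-N8 drops to a single bond. C9-C1 is drawn triple on the left and double in the ring on the right. C6 ends as a ring carbon with four neighbours, none of them hydrogen: the vinyl carbon, the ester carbon, N8 and C9.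

The step drawn here, read from left to right, is a 1,3-dipolar cycloaddition of a diazo compound to an alkyne.

At the saddle point the reacting atoms form a ring of five atoms, and the arrangement is s-trans: the non-reacting carbonyl group on C6 has its oxygen on the side of its bond to C6 away from the double bond C6-N8. That saddle point and the minima on both sides were optimised at B3LYP-D3(BJ)/def2-SVP, and every other level in these notes is a single point on those geometries. The level is B3LYP-D3(BJ)/def2-SVP in the gas phase, the energies are given in electronic energy and a barrier is counted from the separated molecules, unless something else is named.

Open questions for later me: with the geometries held, how far does the barrier differ from level to level? And how far does the reaction energy differ?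

Shifts come first. Start with the level that keeps the basis set of the geometry's own level. With B3LYP-D3(BJ)/def2-SVP as the reference, B3LYP/def2-SVP//B3LYP-D3(BJ)/def2-SVP gives a barrier, counted from the separated molecules, that is 9.7 kcal/mol higher, in electronic energy in the gas phase. Next, the level that keeps the name ahead of the slash and changes the one behind it. With B3LYP-D3(BJ)/def2-SVP as the reference, B3LYP-D3(BJ)/6-31G(d)//B3LYP-D3(BJ)/def2-SVP gives a barrier, counted from the separated molecules, that is 1.4 kcal/mol lower, in electronic energy in the gas phase. Last, the level where both names change. With B3LYP-D3(BJ)/def2-SVP as the reference, ωB97M-V/def2-TZVP//B3LYP-D3(BJ)/def2-SVP gives a barrier, counted from the separated molecules, that is 5.5 kcal/mol higher, in electronic energy in the gas phase.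

Now the barriers themselves, in the same order, for the climb from the two molecules to this one saddle point. The calculation puts the step at a 14.6 kcal/mol barrier in electronic energy above the separated molecules at B3LYP-D3(BJ)/def2-SVP in the gas phase. The first single point has a 24.3 kcal/mol barrier in electronic energy above the separated molecules at B3LYP/def2-SVP//B3LYP-D3(BJ)/def2-SVP in the gas phase. The second has a 13.2 kcal/mol barrier in electronic energy above the separated molecules at B3LYP-D3(BJ)/6-31G(d)//B3LYP-D3(BJ)/def2-SVP in the gas phase. The third has a 20.1 kcal/mol barrier in electronic energy above the separated molecules at ωB97M-V/def2-TZVP//B3LYP-D3(BJ)/def2-SVP in the gas phase.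

Then the other end of the path, the ring product against the two starting molecules. The computed values start with a reaction energy of -43.1 kcal/mol in electronic energy between the separate, relaxed molecules of the two sides at B3LYP-D3(BJ)/def2-SVP in the gas phase. Next in the order stands a reaction energy of -33.5 kcal/mol in electronic energy between the separate, relaxed molecules of the two sides at B3LYP/def2-SVP//B3LYP-D3(BJ)/def2-SVP in the gas phase. After that comes a reaction energy of -46.8 kcal/mol in electronic energy between the separate, relaxed molecules of the two sides at B3LYP-D3(BJ)/6-31G(d)//B3LYP-D3(BJ)/def2-SVP in the gas phase. The final entry is a reaction energy of -45.5 kcal/mol in electronic energy between the separate, relaxed molecules of the two sides at ωB97M-V/def2-TZVP//B3LYP-D3(BJ)/def2-SVP in the gas phase.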